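Bonds to account for in `C[C@H:5]1[C:2](=O)[CH:1]=[C:7]1c1ccc(C#N)cc1>>C/[CH:5]=[C:7](\c1ccc(C#N)cc1)[CH:1]=[C:2]=O`: C2-C5 breaks, and no bond forms between atoms that start out apart. The reactant is a four-membered all-carbon ring that holds a ketone and one ring double bond. Notes on the drawing, for my own later use: C2 is the carbonyl carbon, and its neighbours in the ring are C1 and C5. C1 carries one hydrogen and a double bond to C7. C7 sits between C1 and C5 and bears the aryl group, a benzene ring with a cyano group para to the point of attachment. C5 is the one stereocentre of the reactant, with a methyl group and a hydrogen on it. As the ring opens, C7-C5 rises to a double bond, C1-C7 drops to a single bond and C2-C1 rises to a double bond. The product is an open chain. C2 now bears two double bonds, one to C1 and one to its oxygen. The new double bond at C5 is stereogenic: as drawn, the methyl group on C5 and the aryl group on C7 stand cis across it.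
41 reactions that we have computed ourselves make up a card (the numbers of one class's reactions, counted together) of this reaction's class: each is, as drawn, an electrocyclic ring opening of a cyclobutenone to a vinylketene; these reactions all start from a 4-methylcyclobutenone with a group at position 3; where a reaction has more than one path, the card counts the one that forms the new stereogenic double bond in the (Z) form. Measured from the minimum at the reactant end of the path, every barrier here is an electronic energy at ωB97M-V/def2-TZVP//B3LYP-D3(BJ)/def2-SVP in the gas phase. The card's barriers have a median of 27.9 kcal/mol; eight of ten lie between 27.0 kcal/mol and 31.3 kcal/mol. The card checks itself: one member is left out and estimated by the median of the rest, and so each in turn; the mean miss is 1.0 kcal/mol, and for 83% of the members the estimate comes within two kcal/mol. The estimate for this reaction is 27.9 kcal/mol: the median of the members beside it. The barrier that the calculation finds for this reaction is 27.7 kcal/mol. Against the card's middle eight tenths this barrier lies inside the span. The estimate stands 0.2 kcal/mol too high, which is smaller than the 1.0 kcal/mol that the card errs by on the mean. At the saddle point, C2-C5 spans 2.08 Å to 2.12 Å over the card's middle eight tenths, is estimated at 2.09 Å and calculated at 2.09 Å.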